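A: The forecaster saw the structures, the bonds that change, the level and the medium, and it saw no number from the calculation.

B: Then show me the drawing it worked from.

A: The step as drawn is `CC[S@:8](=O)[O:4][CH2:3][C:2]#[C:9]c1ccc(OC)cc1>>CC[S@:8](=O)(=[O:4])[C:9](c1ccc(OC)cc1)=[C:2]=[CH2:3]`. As drawn, from left to right, this step is a [2,3] rearrangement of a propargyl sulfinate to an allenyl sulfone.

B: Walk me through the labels.

A: S8 carries the ethyl group and a doubly bonded oxygen, and O4 links it to C3. C3 is a methylene end attached to C2, and C2 is triply bonded to C9, which bears the para-methoxyphenyl group. On the product side, S8 is bonded to C9 and to both oxygens, and C9, C2 and C3 make a cumulated chain. C9-S8 forms and C3-O4 breaks. The reacting atoms S8, O4, C3, C2 and C9 form a ring of five atoms at the transition state.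

B: What did the forecaster make of the balance of bonds?

A: The forecaster reasoned that sulfur would gain a strong bond to carbon and a second double bond to oxygen. The forecaster thought that only a weaker carbon-oxygen bond would be lost. The forecaster concluded that the step should run strongly downhill. A step of that kind should have an early transition state, the forecaster argued.

B: And the height of the barrier?

A: The forecaster reasoned that positive character would develop along the propargyl fragment as O4 pulled away from C3. The forecaster thought that the para-methoxyphenyl group on C9 would stabilise that charge and lower the barrier. The forecaster expected a barrier that gentle heating could cross.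

B: What about the two changing bonds?

A: The forecaster pictured C3-O4 stretched beyond a normal length yet unsevered. The forecaster reasoned that C9-S8 should still be long, with sulfur bonds being long and the transition state early.

B: Now the calculation. What kind of path does it find?

A: The path runs in one stage. The saddle point has a single imaginary frequency of 338i cm-1.

B: Which bond carries the motion in that mode?

A: Of the stretching of the two forming and breaking bonds in the imaginary mode, C3-O4 makes up 85%.

B: Take that bond next.

A: The calculation has C3-O4 at 1.44 Å at the reactant end of the path and C3-O4 at 1.97 Å at the transition state. The forecast of 2.05 Å for C3-O4 was 0.08 Å too long, which counts as a hit.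

B: And the forming bond?

A: Its two values are C9-S8 at 1.83 Å at the product end of the path and C9-S8 at 2.39 Å at the transition state. The forecast of 2.45 Å for C9-S8 was 0.06 Å too long, which counts as a hit. One convention for what comes next: bond orders are Wiberg bond orders in the IAO basis and charges are IAO charges, at B3LYP-D3(BJ)/def2-SVP.

B: How far have the two bonds come at the saddle point?

A: The optimised structure has a bond order of 0.26 for C9-S8 at the transition state and a bond order of 0.41 for C3-O4. C9-S8 stands at 36% of its change in bond order, and C3-O4 stands at 56% of its change in bond order. The two forming and breaking bonds have made 46% of their change in bond order on average. At the transition state, C9-S8 is less advanced than C3-O4. The blind forecast that the transition state would be early does not hold: this is a central transition state.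

B: And C2-C3, O4-S8 and C9-C2 at that point?

A: They carry a bond order of 1.44 for C2-C3 at the transition state, a bond order of 1.00 for O4-S8 and a bond order of 2.26 for C9-C2.

B: What do the charges on the sulfur end look like?

A: Oxygen O4 has a charge of -0.57 e on O4 at the reactant end of the path and a charge of -0.73 e on O4 at the transition state. Sulfur S8 has a charge of 1.22 e on S8 at the reactant end of the path and a charge of 1.45 e on S8 at the transition state.

B: That leaves the energies. How high is the pass?

A: Barriers are counted from the reactant at its lowest located minimum; unless something else is named they are given in electronic energy, in the gas phase, at ωB97M-V/def2-TZVP//B3LYP-D3(BJ)/def2-SVP. The step comes with a reaction energy in electronic energy between the separate, relaxed molecules of the two sides at ωB97M-V/def2-TZVP//B3LYP-D3(BJ)/def2-SVP in the gas phase that comes to -11.2 kcal/mol. With the saddle point and the minima on both sides kept as optimised at B3LYP-D3(BJ)/def2-SVP, the barrier in electronic energy above the reactant at its lowest located minimum in the gas phase comes to 34.0 kcal/mol at B3LYP-D3(BJ)/def2-SVP, 40.6 kcal/mol at M06-2X/6-311+G(d,p), 41.0 kcal/mol at M06-2X/6-31G(d), 40.7 kcal/mol at ωB97X-D/def2-SVP and 34.8 kcal/mol at ωB97M-V/def2-TZVP. The blind forecast of 27.0 kcal/mol for the barrier in electronic energy above the reactant at its lowest located minimum at ωB97M-V/def2-TZVP//B3LYP-D3(BJ)/def2-SVP in the gas phase was 7.8 kcal/mol too low.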